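Across `CC(=O)OC[C:9]#[N+:8][CH-:4]/[C:7](C)=[N:2]/C1CC1>>CC(=O)OC[c:9]1[n:8][cH:4][c:7](C)[n:2]1C1CC1`, one bond has to be made, C9-N2, and none has to be broken. In the same step C4-C7 rises to a double bond, C9-N8 drops from a triple to a double bond and C7-N2 drops to a single bond. The product `CC(=O)OCc1ncc(C)n1C1CC1` holds a five-membered ring with two nitrogen atoms in it.

The case is a pair of reactants that differ in one group: the acetoxymethyl member `CC(=O)OC[C:9]#[N+:8][CH-:4]/[C:7](C)=[N:2]/C1CC1` and the 4-bromophenyl member `C/[C:7]([CH-:4][N+:8]#[C:9]c1ccc(Br)cc1)=[N:2]\C1CC1`. In both, C9 is the carbon of a triple bond to N8, C4 carries the formal negative charge, N8 carries the formal positive charge, and N2 is the nitrogen of a double bond to C7. Closing the ring joins N2 to C9. The varied group stands on C9, an atom that gains a bond in this step. The acetoxymethyl member carries a methylene carbon on C9, with the ester oxygen on that carbon; the 4-bromophenyl member carries a ring carbon on C9, with the bromine para to it.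

What does exchanging one group for the other do to the height of the barrier? How far has the new bond come in each member at the transition state, and how long is it? Does the group on C9 alter where the step ends?

Energies are given in electronic energy at ωB97M-V/def2-TZVP//B3LYP-D3(BJ)/def2-SVP in the gas phase and a barrier is counted from the reactant at its lowest located minimum, unless something else is named. With the two groups in place on C9, going from the 4-bromophenyl member to the acetoxymethyl member raises the barrier in electronic energy above the reactant at its lowest located minimum at ωB97M-V/def2-TZVP//B3LYP-D3(BJ)/def2-SVP in the gas phase by 2.1 kcal/mol, from 0.9 kcal/mol to 3.0 kcal/mol.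

Now the saddle points themselves. Bond orders are Wiberg bond orders in the IAO basis, at B3LYP-D3(BJ)/def2-SVP. In the calculation, the transition state is early in both members. For the new bond at C9, the two members are about the same in the C9-N2 distance and the share of its change in bond order that C9-N2 has made, all at the transition state.

Then the closed ring. For the whole step, the reaction energy in electronic energy between the reactant and the product, each at its lowest located minimum at ωB97M-V/def2-TZVP//B3LYP-D3(BJ)/def2-SVP in the gas phase for the 4-bromophenyl member, -65.6 kcal/mol, is lower than that for the acetoxymethyl member, -62.3 kcal/mol.

The pair of barriers can also be taken from the level of the geometries alone, and there the barrier in electronic energy above the reactant at its lowest located minimum at B3LYP-D3(BJ)/def2-SVP in the gas phase for the acetoxymethyl member, 2.9 kcal/mol, is higher than that for the 4-bromophenyl member, 1.8 kcal/mol.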